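`COC[C:9](=[CH2:4])[CH2:3][O:1][C:5](SC)=[S:8]`

At the saddle point of this step the reacting atoms form a ring of six: O1, C3, C9, C4, S8 and C5, taken in that sequence around it, with C5 joined back to O1. These six atoms lie roughly as in the boat form of cyclohexane. The whole step as drawn is `COC[C:9](=[CH2:4])[CH2:3][O:1][C:5](SC)=[S:8]>>COC[C:9]([CH2:4][S:8][C:5](SC)=[O:1])=[CH2:3]`.

The step drawn here, read from left to right, is a concerted [3,3] rearrangement of an O-allylic thiono compound to the S-allylic thiolo compound.

What does the starting molecule hold? Its C9 is doubly bonded to the methylene carbon C4 and singly bonded to the methylene carbon C3. C3 carries O1, and O1 is bonded to C5. C5 is doubly bonded to S8 and also carries a methylthio group.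

What does the product hold? Here C4 carries S8, and S8 is bonded to C5. C5 is doubly bonded to O1 and keeps its methylthio group. C9 is now doubly bonded to C3 and singly bonded to C4.

Which bonds are made and lost between separate atoms? S8-C4 forms, joining the sulfur of the starting molecule to its terminal methylene carbon. O1-C3 breaks, parting the oxygen from the other methylene carbon.

What becomes of the bonds that stay in place? C5-O1 rises to a double bond, and S8-C5 drops to a single bond. On the carbon side, C3-C9 rises to a double bond, and C9-C4 drops to a single bond. The three-carbon unit C3, C9, C4 is attached through C3 in the starting molecule and through C4 in the product, and C5 keeps both O1 and S8 throughout.

What sits on the reacting atoms beyond these bonds? C9 bears a methoxymethyl group, attached through its methylene carbon, with the methoxy oxygen one atom out from C9. C5 bears the methylthio group, attached through a second sulfur atom, which gives C5 three heteroatom neighbours: O1, S8 and that sulfur. C3 and C4 each bear two hydrogens and no other group. O1 and S8 bear no group of their own.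

At B3LYP-D3(BJ)/def2-SVP in the gas phase: electronic energies, counted from the minimum at the reactant end of the path; a bond's progress is the share made of its change in Wiberg bond order between the path's two ends. The step has a barrier of 26.3 kcal/mol and a reaction energy of -9.6 kcal/mol. At the saddle point S8-C4 measures 2.58 Å (bond order 0.30) and O1-C3 measures 1.92 Å (bond order 0.41).

The 205 steps of its class, computed alike, have a median of 42% for how far the two forming and breaking bonds have come at the saddle point, and eight of ten lie between 40% and 44%; here it is 43% on the mean: this step lies at the upper edge of that span, within a point of its end. Of these steps the half with a reaction energy of -11.7 kcal/mol or under has its saddle points at a median of 41%, the other half at 43%: 2 points apart, the more downhill half the less far along, but step by step the tie is weak (a correlation of +0.47 between reaction energy and progress; under +0.50): in this class the two halves do not part clearly; this step is of the less downhill half. Its class beside two others computed alike, in the order of their median reaction energies; each gives that median and the median of how far the bonds have come at the saddle points: a diimide reduction of an alkyne, 76 steps: -89.2 kcal/mol, 16%; this step's class, 205 steps: -11.7 kcal/mol, 42%; a sulfoxide syn elimination, 70 steps: +1.4 kcal/mol, 50%. In 0 of every 100 steps of this step's class the bond that stands in S8-C4's place is further along at the saddle point than the one in O1-C3's, in 77 the other way round; in 23 the two are level or no call can be made; in this step O1-C3 is the further along. On a next step of this step's class allow for 2 points to either side of the class's median: eight of ten or more of its steps lie within that. At the more reliable ωB97M-V/def2-TZVP the median reaction energy for the sulfoxide syn elimination would be about +10 kcal/mol in place of +1.4 kcal/mol.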